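`C=CC[N+:3](=[CH2:8])[O-:2].C[C:5]#[CH:1]>>C=CC[N:3]1[CH2:8][CH:1]=[C:5](C)[O:2]1`

`C=CC[N+:3](=[CH2:8])[O-:2].CC(C)[C:5]#[CH:1]>>C=CC[N:3]1[CH2:8][CH:1]=[C:5](C(C)C)[O:2]1`

The pair shown is made of two reactions of a single class: each time, from left to right as drawn, a 1,3-dipolar cycloaddition of a nitrone to an alkyne.

In the methyl member and the isopropyl member alike, the left-hand side holds the same nitrone: an allyl group on N3, C8 as a methylene end double-bonded to N3, and O2 on N3, with N3 formally positive and O2 formally negative. Beside it stands an alkyne with a hydrogen on C1 and a triple bond from C1 to C5. The right-hand side of each reaction is one neutral molecule, a five-membered ring running N3, C8, C1, C5, O2 and back to N3. Two bonds form: C8-C1 and O2-C5, and these are the two that close the ring. C8-N3 drops to a single bond. C1-C5 drops to a double bond. No pair of bonded atoms on the left-hand side is parted on the right-hand side. The one group that is changed sits on C5: the methyl member carries a methyl group there, the isopropyl member an isopropyl group. On the left-hand side that group is on an alkyne carbon, on the right-hand side on the ring carbon bonded to O2. On both sides it stands directly on an atom whose bonds change.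

Only the level changes; the reaction energies stay electronic and in the gas phase; which member has the lower, that is the more negative, reaction energy is said only for differences above 1.0 kcal/mol; for both members the reaction energy is taken between the separate, relaxed molecules of the two sides, right-hand side less left-hand side; the same structures, those optimised at B3LYP-D3(BJ)/def2-SVP, are used at both levels.

The methyl member's reaction energy at B3LYP-D3(BJ)/def2-SVP amounts to -51.6 kcal/mol, the isopropyl member's to -53.1 kcal/mol; the two differ by 1.5 kcal/mol, with the isopropyl member the lower.

Taken at ωB97M-V/def2-TZVP, the reaction energy is -52.6 kcal/mol in the methyl member's case and -52.9 kcal/mol in the isopropyl member's; neither is named as the lower, since 0.3 kcal/mol is too close to call.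

Run the isopropyl member's reaction forwards and the methyl member's backwards, on paper: the energy of that exchange is the isopropyl member's reaction energy less the methyl member's.

The shifts from B3LYP-D3(BJ)/def2-SVP to ωB97M-V/def2-TZVP are -1.0 kcal/mol (the methyl member) and +0.2 kcal/mol (the isopropyl member); the difference reads -1.5 kcal/mol at B3LYP-D3(BJ)/def2-SVP and -0.3 kcal/mol at ωB97M-V/def2-TZVP and so changes by 1.2 kcal/mol.

From 451 reactions of this class 474 pairs were formed and counted: one reaction energy shifts by 1.0 kcal/mol and a pair's difference by 0.7 kcal/mol (median sizes); in eight pairs out of ten the difference changes by 1.9 kcal/mol at most; a lower member is named at B3LYP-D3(BJ)/def2-SVP in 310 pairs; at ωB97M-V/def2-TZVP that member stays lower in 280, gives way in 1, and the call is too close in 29; the pairs counted for the class include this pair.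

Looking ahead to the next pair of this class, carry the difference at B3LYP-D3(BJ)/def2-SVP over unchanged; eight times out of ten the difference at ωB97M-V/def2-TZVP lies within 1.9 kcal/mol of that; of the 310 ranked pairs the ranking survives in 280; a difference changes by 0.7 kcal/mol in the median, a reaction energy on its own shifts by 1.0 kcal/mol: more, though not twice as much; whether either level is right in itself, these counts do not say.

Held against that rule, this pair's difference changes by 1.2 kcal/mol, within the rule's 1.9 kcal/mol; the isopropyl member lies lower at B3LYP-D3(BJ)/def2-SVP, while at ωB97M-V/def2-TZVP no lower member can be named.

How often such an estimate holds was counted on some computed cases of the class; for further cases it may hold less often.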